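Question: which bonds change in the step `[N-:8]=[N+:7]=[O:6].CC(=O)OC[CH:1]=[C:4](C)C>>CC(=O)OC[C@@H:1]1[O:6][N:7]=[N:8][C:4]1(C)C`, and how high is its barrier?

Answer: the ring of atoms in which the bonds change has five members at the transition state, namely O6, N7, N8, C4 and C1. O6, N7 and N8 come from the chain `[N-:8]=[N+:7]=[O:6]`, where O6 and N8 are the two ends and N7 is the centre. As drawn, N7 bears the positive formal charge, N8 bears the negative one and O6 bears none, and N7 is double-bonded to both ends. C1 and C4 come from `CC(=O)OC[CH:1]=[C:4](C)C`, where they are the two carbons of the double bond. C1 bears one hydrogen and a methylene group that carries the ester oxygen, while C4 bears two methyl groups and no hydrogen.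

Each end of the chain meets one end of the double bond: O6 bonds to C1 and N8 bonds to C4. The new bonds are O6-C1 and N8-C4, so two bonds form in the same step. C1-C4 drops to a single bond. O6-N7 drops to a single bond as well. N8-N7 is drawn double on both sides of the arrow.

The product `CC(=O)OC[C@@H:1]1[O:6][N:7]=[N:8][C:4]1(C)C` carries no formal charges. Its ring runs from C1 through O6, N7, N8 and C4 back to C1. O6 ends with two single bonds, to C1 and to N7, and N8 ends with a double bond to N7 and a single bond to C4. The chain brings no carbon and no hydrogen, and all three of its atoms end up in the ring. C4 keeps its two methyl groups, and C1 keeps its hydrogen and its methylene group. C1 is a stereocentre as drawn, and C4, with two like methyl groups, is none. The ester group stands outside the ring. What remains is the height of the barrier of this step.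

Each number in a solvent rests on single points at the gas-phase geometries, in electronic energy at B3LYP-D3(BJ)/def2-SVP, and is set against the gas phase; the barrier is counted from the complex of the two partners; up to 0.5 kcal/mol counts as about the same. The calculation gives this step a barrier of 31.4 kcal/mol in the gas phase. For acetonitrile, the conductor-like model lowers the barrier by 1.7 kcal/mol; SMD lowers it by 2.2 kcal/mol. For toluene, the conductor-like model lowers the barrier by 0.8 kcal/mol; SMD lowers it by 1.0 kcal/mol. Acetonitrile leaves the barrier 0.9 kcal/mol below where toluene leaves it, both in the conductor-like model. Charges are IAO charges. The labelled atoms are C1 and C4 of the drawn double bond and O6, N7 and N8 of the chain; at them O6-C1 and N8-C4 form, O6-N7 and C1-C4 drop to a single bond, and N8-N7 is drawn double on both sides. At the transition state the labelled atoms bear 0.29 e less charge, signs aside, than at the reactant end of the path. In every 100 steps computed alike whose labelled atoms bear over 0.10 e less charge, signs aside, at the transition state, acetonitrile in the conductor-like model lowers the barrier in 30, raises it in 35 and leaves it about the same in 35: this step belongs to the 30 with the lower barrier; in SMD acetonitrile lowers this step's barrier.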